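Which groups sit at the reacting atoms? The reaction is `N[O:2]/[CH:1]=[C:9](/O)[CH:6]=O>>O[C:9]#[CH:1].N[O:2][CH:6]=O`. In the single reactant, C1 and C9 are joined by a double bond. C1 bears one hydrogen and an aminooxy group, attached through O2. C9 bears a hydroxyl group and the formyl carbon C6, which carries one hydrogen and a doubly bonded oxygen.

This step is classed by the bonds that change in it: a carbon-oxygen bond forms, a carbon-carbon bond breaks, a carbon-oxygen bond breaks and a carbon-carbon double bond becomes a triple bond; the other members are steps that start from one molecule, taken from a public data set and computed anew, that share this pattern. In the steps of one class the same bonds change and the same ones share an atom; the members have at most 10 non-hydrogen atoms.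

Which bonds change, and between which atoms? Two bonds break and one forms. C1-O2 breaks, which parts the aminooxy group from C1. C9-C6 breaks, which parts the formyl carbon from C9. C6-O2 forms, joining that formyl carbon to the oxygen of the aminooxy group. C9-C1 rises to a triple bond.

What is new in the products? One molecule has become two. In `O[C:9]#[CH:1]`, the new triple bond joins C9 and C1; each of these carbons now has one further substituent, a hydroxyl group on C9 and a hydrogen on C1. In `N[O:2][CH:6]=O`, O2 now bears the amino nitrogen and C6, and C6 bears its hydrogen and its doubly bonded oxygen.

Which atoms make up the ring at the saddle point? There, the reacting atoms C1, C9, C6 and O2 form a ring of four atoms.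

Both barriers count from the minimum at the reactant end of the path, at B3LYP-D3(BJ)/def2-SVP, with geometries and harmonic frequencies of that level, as an ideal gas at 298.15 K and 1 atm; in this class one molecule passes through the saddle point. A free energy of activation holds more than the electronic barrier: the changes in zero-point energy and thermal enthalpy, and the entropy change times minus the temperature. The electronic barrier of this step, 83.6 kcal/mol, becomes 81.6 kcal/mol in free energy: the correction amounts to -2.0 kcal/mol. The class is counted over 78 steps: their median correction is -3.0 kcal/mol, and four in five of them fall between -4.5 kcal/mol and -2.0 kcal/mol; the step told here lies at the upper end of that range. For a further step of the class: its electronic barrier less 3.0 kcal/mol, margin 1.5 kcal/mol: enough in at least four of five counted steps. Tried on this step: 83.6 kcal/mol with 3.0 kcal/mol taken off comes to 80.6 kcal/mol; the calculation gives 81.6 kcal/mol: 1.0 kcal/mol off, inside the margin.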